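Notes to self on what "the barrier" means for one saddle point.

Start with the drawing. The reaction as drawn: `C=CC[N:7]=[N+:6]=[N-:2].CC(=O)[C:9](C)=[CH2:3]>>C=CC[N:7]1[N:6]=[N:2][C@@:9](C)(C(C)=O)[CH2:3]1`. On the azide side, N7 carries the allyl group, N6 carries the formal positive charge and N2 the formal negative one. On the alkene side, C3 is a methylene end, while C9 carries a methyl group and an acetyl group.

The step drawn here, read from left to right, is a 1,3-dipolar cycloaddition of an azide to an alkene.

Two bonds form, N7-C3 and N2-C9, and the product has a ring of five atoms: N7, N6, N2, C9 and C3. C3-C9 drops to a single bond, and N7-N6 drops to a single bond as well. The transition state is s-cis: the oxygen of the carbonyl group on C9 is on the same side of its bond to C9 as the double bond C3-C9.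

How high is this saddle point above the two molecules? When I write down "the barrier", which number do I mean, and how far does the figure move from one kind of energy to the next? Where does the step end up?

Fix the convention before any figure. In these notes, unless something else is named, an energy here is an electronic energy at ωB97M-V/def2-TZVP on geometries from B3LYP-D3(BJ)/def2-SVP in the gas phase and a barrier is counted from the separated molecules.

The climb to the saddle point comes out as a barrier of 16.0 kcal/mol at ωB97M-V/def2-TZVP//B3LYP-D3(BJ)/def2-SVP in the gas phase, in electronic energy, above the separated molecules.

Now go along the ladder of energies, one term at a time. Zero-point energy is the opening term, and with it the calculation has a barrier of 17.2 kcal/mol at ωB97M-V/def2-TZVP//B3LYP-D3(BJ)/def2-SVP in the gas phase, in electronic energy with zero-point energy, above the separated molecules. At B3LYP-D3(BJ)/def2-SVP in the gas phase, electronic energy with zero-point energy in place of electronic energy raises the barrier, counted from the separated molecules, by 1.2 kcal/mol.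

Enthalpy is the next term, with a barrier of 16.6 kcal/mol at ωB97M-V/def2-TZVP//B3LYP-D3(BJ)/def2-SVP in the gas phase, in enthalpy, above the separated molecules. At B3LYP-D3(BJ)/def2-SVP in the gas phase, enthalpy in place of electronic energy moves the barrier, counted from the separated molecules, by 0.6 kcal/mol: the two values count as about the same.

The free energy of activation is the difference in Gibbs free energy between the transition state and the starting molecules, each in its standard state at a chosen temperature.

The harmonic treatment gives a barrier of 31.1 kcal/mol at ωB97M-V/def2-TZVP//B3LYP-D3(BJ)/def2-SVP in the gas phase, in free energy (harmonic, 1 atm), above the separated molecules. At B3LYP-D3(BJ)/def2-SVP in the gas phase, free energy (harmonic, 1 atm) in place of electronic energy raises the barrier, counted from the separated molecules, by 15.1 kcal/mol.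

Treating the low modes after Grimme gives a barrier of 31.1 kcal/mol at ωB97M-V/def2-TZVP//B3LYP-D3(BJ)/def2-SVP in the gas phase, in free energy (low modes after Grimme, 1 atm), above the separated molecules. At B3LYP-D3(BJ)/def2-SVP in the gas phase, free energy (low modes after Grimme, 1 atm) in place of electronic energy raises the barrier, counted from the separated molecules, by 15.1 kcal/mol.

The standard state is the remaining choice on the ladder. Back with the harmonic treatment, the other standard state brings a barrier of 29.2 kcal/mol at ωB97M-V/def2-TZVP//B3LYP-D3(BJ)/def2-SVP in the gas phase, in free energy (harmonic, 1 M), above the separated molecules. At B3LYP-D3(BJ)/def2-SVP in the gas phase, free energy (harmonic, 1 M) in place of electronic energy raises the barrier, counted from the separated molecules, by 13.2 kcal/mol.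

With the low modes after Grimme, that standard state brings a barrier of 29.2 kcal/mol at ωB97M-V/def2-TZVP//B3LYP-D3(BJ)/def2-SVP in the gas phase, in free energy (low modes after Grimme, 1 M), above the separated molecules. At B3LYP-D3(BJ)/def2-SVP in the gas phase, free energy (low modes after Grimme, 1 M) in place of electronic energy raises the barrier, counted from the separated molecules, by 13.2 kcal/mol.

Now where the step leads. The step has a -27.5 kcal/mol reaction energy at ωB97M-V/def2-TZVP//B3LYP-D3(BJ)/def2-SVP in the gas phase, in electronic energy, between the minima at the two ends of the path. The path shows a -22.8 kcal/mol reaction energy at B3LYP-D3(BJ)/def2-SVP in the gas phase, in electronic energy, between the minima at the two ends of the path.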